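A: Start from the drawn reactant, `C/[CH:3]=[C:2](\N)[C:1](=[O:8])[NH:9]C`. C1 is an amide carbonyl carbon: it carries O8 and the nitrogen N9, and N9 bears a methyl group and a hydrogen. C2, next to C1, carries an amino group and is drawn with a double bond to C3. C3 has one hydrogen and a methyl group.

B: And the product?

A: `C[NH:9][C@@H:3](C)[C:2](N)=[C:1]=[O:8]`. N9 now sits on C3, with its methyl group and its hydrogen kept. C1 keeps O8 and is drawn with double bonds on both sides.

B: Then list the changes bond by bond.

A: N9-C3 forms. N9-C1 breaks. C2-C3 drops to a single bond. C1-C2 rises to a double bond. The methylamino group moves from one end of the three-carbon chain to the other.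

B: Which atoms take part at the saddle point?

A: C1, C2, C3 and N9. At the saddle point the reacting atoms form a ring of four atoms.

B: The labelled scheme, so that we mean the same atoms?

A: `C/[CH:3]=[C:2](\N)[C:1](=[O:8])[NH:9]C>>C[C@@H:3]([C:2](N)=[C:1]=[O:8])[NH:9]C`.

B: Before any energy I want the convention.

A: For everything that comes next, the level is B3LYP-D3(BJ)/def2-SVP in the gas phase and the energies are given in electronic energy, unless something else is named; a barrier is counted from the minimum at the reactant end of the path.

B: How high is the climb where the geometries were optimised, and where does the far minimum lie?

A: The calculation gives a 63.6 kcal/mol barrier in electronic energy above the minimum at the reactant end of the path at B3LYP-D3(BJ)/def2-SVP in the gas phase. For the two end points it gives a reaction energy of 35.3 kcal/mol in electronic energy between the minima at the two ends of the path at B3LYP-D3(BJ)/def2-SVP in the gas phase.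

B: Now take the dispersion term away and keep the rest. What does the barrier do?

A: The single points give a 64.0 kcal/mol barrier in electronic energy above the minimum at the reactant end of the path at B3LYP/def2-SVP//B3LYP-D3(BJ)/def2-SVP in the gas phase. As for the term itself, at B3LYP-D3(BJ)/def2-SVP, in electronic energy, the D3(BJ) dispersion term moves the barrier, counted from the minimum at the reactant end of the path, by 0.5 kcal/mol, which counts as about the same.

B: And the reaction energy there?

A: The calculation gives a reaction energy of 35.9 kcal/mol in electronic energy between the minima at the two ends of the path at B3LYP/def2-SVP//B3LYP-D3(BJ)/def2-SVP in the gas phase.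

B: Then the remaining level, again as single points. What comes out for the product side?

A: There the calculation gives a reaction energy of 32.8 kcal/mol in electronic energy between the minima at the two ends of the path at M06-2X/def2-TZVP//B3LYP-D3(BJ)/def2-SVP in the gas phase.

B: And the barrier?

A: It comes out as a 65.6 kcal/mol barrier in electronic energy above the minimum at the reactant end of the path at M06-2X/def2-TZVP//B3LYP-D3(BJ)/def2-SVP in the gas phase.

B: How does that stand against the geometry's own level?

A: By the calculation, set against B3LYP-D3(BJ)/def2-SVP, M06-2X/def2-TZVP//B3LYP-D3(BJ)/def2-SVP raises the barrier, counted from the minimum at the reactant end of the path, by 2.0 kcal/mol, both in electronic energy in the gas phase.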